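Start with what the forecaster could see, and what it could not. It had the two drawn structures, the list of bonds that change, and the question. It had no energy, no length, no bond order. You are in the same position for a moment, so look at the reactant, `C[N:6]([CH2:9][CH:7]=[CH2:4])[C:5](c1cccnc1)=[CH2:8]`, and the product, `C/[N:6]=[C:5](\c1cccnc1)[CH2:8][CH2:4][CH:7]=[CH2:9]`.

What can you read off the drawings? N6 carries a methyl group, the allyl chain that begins at C9, and the carbon C5. C5 bears the pyridyl ring and is doubly bonded to the methylene C8. In the product the allyl chain has moved. C8-C4 forms. N6-C9 breaks. C5-N6 rises to a double bond and C8-C5 drops to a single bond. Within the allyl chain, C9-C7 rises to a double bond and C7-C4 drops to a single bond. The six atoms N6, C5, C8, C4, C7 and C9 close a ring at the saddle point, and its shape is a chair.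

How did the forecast run from there? The forecaster reasoned that turning the enamine into an imine gives a strong driving force. It thought the new carbon-nitrogen double bond would outweigh the enamine double bond and the allylic carbon-nitrogen single bond that are given up. That release of energy should pull the transition state toward the reactant side. The forming carbon-carbon contact was therefore expected to stay long, and the breaking carbon-nitrogen bond was expected to be stretched only a little. The forecaster argued that a polar carbon-nitrogen bond should be easier to stretch than a carbon-carbon bond, so the barrier should lie below that of an all-carbon analogue and above that of an anionic variant.

Now the optimised saddle point, starting with its geometry. For the new bond you find C8-C4 measuring 2.13 Å at the transition state, on the way to C8-C4 measuring 1.54 Å at the product end of the path. The blind forecast of 2.18 Å for C8-C4 at the transition state was 0.05 Å too long, which counts as a hit. And the bond that opens? It starts from N6-C9 measuring 1.45 Å at the reactant end of the path, and the saddle point has N6-C9 measuring 1.93 Å at the transition state. On this second distance, the forecast of 1.95 Å for N6-C9 was 0.02 Å too long, which counts as a hit.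

How far along is the change in bonding? One convention is needed here: by bond order is meant the Wiberg bond order in the IAO basis, by charge the IAO charge, at B3LYP-D3(BJ)/def2-SVP. In the calculation, C8-C4 has covered 44% of the way to its product bond order at the transition state, and N6-C9 has covered 48% of the way to its product bond order. Across the pair, on average the two forming and breaking bonds stand at 46% of their change in bond order. The place of the saddle point on the path: the blind forecast that the transition state would be early does not hold: this is a central transition state.

That leaves the height of the climb. The convention for the energies comes with it: what follows is free energy (low modes after Grimme, 1 M) at ωB97M-V/def2-TZVP on geometries from B3LYP-D3(BJ)/def2-SVP in the gas phase wherever nothing else is named, with each barrier counted from the reactant at its lowest located minimum. The rearrangement as a whole shows a reaction energy of -7.5 kcal/mol in free energy (low modes after Grimme, 1 M) between the separate, relaxed molecules of the two sides at ωB97M-V/def2-TZVP//B3LYP-D3(BJ)/def2-SVP in the gas phase. To reach the chair saddle point the molecule has to cross a barrier of 40.5 kcal/mol in free energy (low modes after Grimme, 1 M) above the reactant at its lowest located minimum at ωB97M-V/def2-TZVP//B3LYP-D3(BJ)/def2-SVP in the gas phase. As for the height, the blind forecast of 27.0 kcal/mol for the barrier in free energy (low modes after Grimme, 1 M) above the reactant at its lowest located minimum at ωB97M-V/def2-TZVP//B3LYP-D3(BJ)/def2-SVP in the gas phase was 13.5 kcal/mol too low.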